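Which groups sit on the reacting atoms of `C1C[N+:6]([O-:1])=[CH:5]C1.C[N:4]=[CH2:7]>>C[N:4]1[C@@H:5]2CCC[N:6]2[O:1][CH2:7]1`? N6 bears O1, C5 bears one hydrogen, and three methylene groups link C5 back to N6 in a five-membered ring. N4 bears a methyl group, and C7 is a methylene end. As drawn, from left to right, this step is a 1,3-dipolar cycloaddition of a nitrone to an imine.

Where do the formal charges lie? N6 is formally positive and O1 formally negative, with N6 doubly bonded to C5. In the partner, N4 is doubly bonded to C7, and neither atom is charged.

Which bonds change? C5-N4 forms and O1-C7 forms. C5-N6 drops to a single bond, and N4-C7 drops to a single bond.

What is new in `C[N:4]1[CH2:7][O:1][N:6]2CCC[C@@H:5]12`? A new ring runs through N4, C5, N6, O1 and C7, fused to the first ring at C5-N6. C5 is now a stereocentre bonded to both nitrogens, and no formal charge remains.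

Measured from the separated molecules, the two barriers share one level, B3LYP-D3(BJ)/def2-SVP, which also gave geometries and harmonic frequencies; each gas counts as ideal, 1 atm, 298.15 K; in this class two molecules meet at the saddle point. To the electronic barrier are added the changes in zero-point energy and thermal enthalpy and the entropy term, which is minus the temperature times the change in entropy. +14.8 kcal/mol: that is the correction of this step, whose barrier is 6.3 kcal/mol in electronic energy and 21.1 kcal/mol in free energy. Taken alone the entropy term amounts to +13.5 kcal/mol; joining two freely moving molecules into one unit at the saddle point trades translation and rotation for vibration.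

64 of this class's steps give a median correction of +15.0 kcal/mol; their middle four fifths span +14.4 kcal/mol to +15.8 kcal/mol; the step told here lies inside that range. For a further step of the class: its electronic barrier plus 15.0 kcal/mol, margin 0.8 kcal/mol: enough in at least four of five counted steps. Applied here the rule yields 21.3 kcal/mol, the calculation 21.1 kcal/mol; that leaves 0.2 kcal/mol, which is inside the margin.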